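`CC(=O)OC[N+:7]([B-:9](F)(F)[CH2:4][CH:8]=[CH2:1])=[CH2:6]>>CC(=O)OC[N:7]([B:9](F)F)[CH2:6][CH2:1][CH:8]=[CH2:4]`

`COC(=O)C[N+:7]([B-:9](F)(F)[CH2:4][CH:8]=[CH2:1])=[CH2:6]>>COC(=O)C[N:7]([B:9](F)F)[CH2:6][CH2:1][CH:8]=[CH2:4]`

Read from left to right, both reactions drawn here are of one class: each is a transfer of the allyl group from boron to the imine carbon within the adduct of an allylborane with an imine, over a ring of six, giving an aminoborane.

Same in both: the core of the adduct. N7 carries a positive formal charge and has a double bond to the methylene carbon C6 and a single bond to B9. B9 carries a negative formal charge, two fluorines and the allyl chain, attached through C4, with C8 next and the terminal alkene carbon C1 at the end. The ring of the class runs through C1, C8, C4, B9, N7 and C6.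

Bond changes, the same for the acetoxymethyl member and the (methoxycarbonyl)methyl member: C1-C6 forms and C4-B9 breaks. C8-C4 rises to a double bond, while C1-C8 and N7-C6 each drop to a single bond.

The changed group is the one on N7, outside the ring. N7 is next to C6, which gains a bond, and to B9, which loses one. In the acetoxymethyl member, a methylene on N7 is bonded to the oxygen of an acetate ester. In the (methoxycarbonyl)methyl member, a methylene on N7 is bonded to the carbonyl carbon of a methyl ester. The ester link is reversed, and the two reactants are isomers.

Each product is a neutral aminoborane: N7 bears B9 with its two fluorines, the unchanged group, and a chain running C6, C1, C8, C4 that ends in a terminal alkene.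

At 1.0 kcal/mol or less a gap counts as too close to call; one set of geometries, from the gas phase, serves both media; every barrier below is an electronic energy at B3LYP-D3(BJ)/def2-SVP; for either member a barrier is the height above the reactant at its lowest located minimum. Each member's transition state is a boat; the chair paths are not compared here.

The acetoxymethyl member comes to a barrier of 10.0 kcal/mol in the gas phase, the (methoxycarbonyl)methyl member to one of 10.6 kcal/mol, a gap of 0.6 kcal/mol: too close to call.

The acetoxymethyl member's barrier stands at 13.4 kcal/mol and the (methoxycarbonyl)methyl member's at 11.1 kcal/mol in a conductor-like polarizable continuum model of acetonitrile; the (methoxycarbonyl)methyl member's is the lower by 2.3 kcal/mol.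

Between the gas phase and the conductor-like model of acetonitrile the two barriers move by +3.4 kcal/mol (the acetoxymethyl member) and +0.5 kcal/mol (the (methoxycarbonyl)methyl member); taken as the (methoxycarbonyl)methyl member's barrier less the acetoxymethyl member's, the gap is +0.6 kcal/mol in the gas phase and -2.3 kcal/mol in the conductor-like model of acetonitrile, a move of 2.9 kcal/mol.

For the 182 pairs counted in this class, which 134 reactions make up, a gap moves by 0.5 kcal/mol in the median where a barrier moves by 2.0 kcal/mol (sizes alone), and by 1.0 kcal/mol or less in eight pairs of ten; of the 117 pairs with a called gap in the gas phase the order is the same in the conductor-like model of acetonitrile for 102, the other way round for none and too close to call for 15; the class's count takes in this pair too.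

Where a further pair of the class comes in, the estimate of the gap in the conductor-like model of acetonitrile is the gap in the gas phase, to within 1.0 kcal/mol in eight cases of ten; a single barrier is another matter: its median move, 2.0 kcal/mol, is at least twice the gap's, 0.5 kcal/mol; the 1.0 kcal/mol comes from the spread of the gaps' moves and says nothing of the error of the continuum model.

The gap of this pair moves by 2.9 kcal/mol, which lies beyond the 1.0 kcal/mol that covers eight cases of ten; too close to call in the gas phase, the pair's order is called in the conductor-like model of acetonitrile: the (methoxycarbonyl)methyl member has the lower barrier.

How often such an estimate holds was counted on some computed cases of the class; for further cases it may hold less often.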